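The bonds to be made and changed carry their atom labels in the reaction as drawn: `Fc1ccc([N:4]=[N+:7]=[N-:9])cc1.C[C:6](C)=[CH2:5]>>C[C:6]1(C)[N:9]=[N:7][N:4](c2ccc(F)cc2)[CH2:5]1`.

The step drawn here, read from left to right, is a 1,3-dipolar cycloaddition of an azide to an alkene.

Two bonds form, N4-C5 and N9-C6. Each links a nitrogen to a carbon, and each runs between an end of the azide chain and an end of the alkene double bond. The reaction joins two molecules into one, and every atom of both stands in the product.

The azide, `[N-:9]=[N+:7]=[N:4]c1ccc(F)cc1`, is an aryl azide: a benzene ring carries a chain of three nitrogen atoms through N4, and fluorine stands on the ring carbon opposite that nitrogen. N7 is the middle nitrogen of the chain, with a formal plus charge, and N9 is the outer one, with a formal minus charge. As drawn, N4-N7 and N9-N7 are double bonds.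

The alkene, `[CH2:5]=[C:6](C)C`, is isobutene. Its double bond lies between C5 and C6. C5 is a methylene end with two hydrogens, and C6 carries two methyl groups and no hydrogen. N4, the nitrogen with the aryl group, bonds to C5, and the outer nitrogen N9 bonds to C6.

N4-N7 drops to a single bond, and C5-C6 drops to a single bond. N9-N7 stands as a double bond on both sides of the arrow. N7 takes no new partner: it stays bonded to N4 and N9. The carbon-fluorine bond, the benzene ring and the methyl groups stand unchanged across the arrow.

New in the product, `C[C:6]1(C)[CH2:5][N:4](c2ccc(F)cc2)[N:7]=[N:9]1`, is a ring closed by N4-C5 and N9-C6, which holds N4, N7, N9, C6 and C5 and carries no formal charge.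

Both barriers count from the separated molecules, at B3LYP-D3(BJ)/def2-SVP in the gas phase, with geometries and harmonic frequencies of that level; in this class two molecules meet at the saddle point.

The energy that vibrations keep at absolute zero, the zero-point energy, differs between starting point and saddle point: that difference is added.

A correction of +1.0 kcal/mol leads from 15.1 kcal/mol in electronic energy to 16.1 kcal/mol with zero-point energy.

Four in five of 470 counted reactions of the class show a correction from +0.9 kcal/mol to +1.4 kcal/mol, median +1.1 kcal/mol.

Adding 1.1 kcal/mol to the electronic barrier of each of these reactions gave the one with zero-point energy to within 0.3 kcal/mol in at least four cases in five: the margin to keep.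

This reaction's own sum, 16.2 kcal/mol, misses the computed 16.1 kcal/mol by 0.1 kcal/mol: inside the margin.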